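Problem. For the rearrangement `[H]/N=[C:7]1\[C:3](=O)[C@@:4]1(C)[CH2:1]C>>[H]/N=[C:7](\[C:4](C)=[C:3]=O)[CH2:1]C`, how high is the barrier, and what is the reaction energy? The convention for the answer: barriers are counted from the reactant as the data set optimised it on its own; unless something else is named they are given in electronic energy, in the gas phase, at B3LYP-D3/TZVP. The energies are the RGD1 data set's own, at B3LYP-D3/TZVP; the set assigned the saddle point to this reaction with a trained classifier and reports no path followed from it at a DFT level; bond orders and charges are ours, at B3LYP-D3(BJ)/def2-SVP on the data set's geometries. The data set lists this step in the opposite direction: the side told here as the reactant is the one that it lists as the product, and the barrier told here is counted from the data set's own energies of the saddle point and of that side.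

Solution. The drawn structures come before any number. The reactant `[H]/N=[C:7]1\[C:3](=O)[C@@:4]1(C)[CH2:1]C` holds a ring of three carbon atoms. C7 carries the imine nitrogen, C3 carries the carbonyl oxygen, and C4 carries a methyl group and an ethyl group. C1 is the methylene carbon of that ethyl group. The product `[H]/N=[C:7](/[CH2:1]C)[C:4](C)=[C:3]=O` is an open chain. There C7 keeps its nitrogen and its link to C4, and it now holds the ethyl group through C1. C4 keeps its methyl group and is drawn with a double bond to C3, which in turn keeps its double bond to oxygen.

Setting the two drawings side by side gives the list of changes. The ring bond C7-C3 breaks. The bond C1-C4 breaks, and the bond C1-C7 forms, so the ethyl group changes its place from one ring carbon to the neighbouring one. The bond C4-C3 rises to a double bond. The four reacting atoms C1, C4, C3 and C7 form a ring of four atoms in the transition state. A solver has to decide two things: how the two breaking bonds share the change at the saddle point, and what the climb costs.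

The forecaster reasoned that the opening of the small ring is coupled to the shift of the ethyl group. It reasoned that C7 would become short of electrons as the ring bond to C3 stretches, and that the ethyl group would migrate to fill that need. The ring bond C7-C3 was therefore expected to be stretched well beyond a normal ring bond at the saddle point. The forecaster pictured C1 as a bridge between C4 and C7, and it thought that the bridging group would still be substantially bound to its origin. The bond C1-C4 should on that reasoning be the shorter of the two breaking bonds.

For the geometry of the saddle point the calculation gives lengths of 2.16 Å for C1-C4 and 1.51 Å for C7-C3 and 1.79 Å for C1-C7 at the transition state. On the bond of the migrating group: the forecast of 1.95 Å for C1-C4 is 0.21 Å shorter than the calculated value. On the ring bond: the forecast of 2.05 Å for C7-C3 is 0.54 Å longer than the calculated value.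

How much bonding stands behind these distances? For the words used next, by bond order is meant the Wiberg bond order in the IAO basis, by charge the IAO charge, at B3LYP-D3(BJ)/def2-SVP on the data set's geometries. The calculation gives a C1-C4 bond order of 0.24 at the transition state and a C7-C3 bond order of 0.82. The new bond shows a C1-C7 bond order of 0.57, and the bond inside the future ketene unit shows a C4-C3 bond order of 1.26. As shares of the whole change, C1-C4 stands at 76% of its change in bond order, and C7-C3 stands at 16% of its change in bond order. For the forming bond, C1-C7 stands at 58% of its change in bond order. On the two breaking bonds: at the transition state, C7-C3 is less advanced than C1-C4.

Now the energy. The forecaster expected the product to lie clearly below the reactant, since the small ring is released and a conjugated chain results. It reasoned that breaking two bonds while only one new bond forms would demand much reorganisation, and that alkyl groups should migrate less readily than hydrogen or aryl groups. It weighed these points into an estimate of the height.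

For this step the calculation gives a 67.5 kcal/mol barrier in electronic energy at B3LYP-D3/TZVP in the gas phase (above the reactant as the data set optimised it on its own). On the height: the blind forecast of 34.0 kcal/mol for the barrier in electronic energy at B3LYP-D3/TZVP in the gas phase (above the reactant as the data set optimised it on its own) lies 33.5 kcal/mol under the calculated value. Between the two sides the calculation finds a reaction energy in electronic energy at B3LYP-D3/TZVP in the gas phase (between the molecules of the two sides, each as the data set optimised it on its own) that comes to -41.4 kcal/mol. The way back has a 108.9 kcal/mol reverse barrier in electronic energy at B3LYP-D3/TZVP in the gas phase (above the product as the data set optimised it on its own).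

The answer: a barrier of 67.5 kcal/mol in electronic energy at B3LYP-D3/TZVP in the gas phase (above the reactant as the data set optimised it on its own); a reaction energy of -41.4 kcal/mol in electronic energy at B3LYP-D3/TZVP in the gas phase (between the molecules of the two sides, each as the data set optimised it on its own).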